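Which bonds have to be made and broken in `C[S@@:3]([C@@H:7](C#N)[CH3:6])=[O:1]>>N#C[CH:7]=[CH2:6].C[S:3][OH:1]`?

The step drawn here, read from left to right, is a sulfoxide syn elimination.

One bond has to be made, H6-O1, and two have to be broken, H6-C6 and C7-S3. Two further bonds change their order: C6-C7 rises to a double bond and S3-O1 drops to a single bond.

Now look at what goes in. The reactant `[CH3:6][C@H:7](C#N)[S@:3](C)=[O:1]` is a single molecule, and S3 is its sulfoxide sulfur. S3 carries three groups as drawn: a methyl group, O1 through a double bond, and C7. O1 has no other neighbour. C7 carries the cyano group, one hydrogen and C6. C6 is a methyl carbon with three hydrogens, and H6 is one of those three. S3 and C7 are both drawn as stereocentres.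

Walk along the chain from O1 and you pass S3, C7 and C6 and arrive at H6, so the two ends of that chain are the atoms of the new bond. At the saddle point these reacting atoms form a ring of five atoms. The cyano group on C7 and the methyl group on S3 stand on no changing bond.

Two molecules come out. In `[CH2:6]=[CH:7]C#N` the new carbon-carbon double bond joins C6, now bearing two hydrogens, to C7, which keeps the cyano group and its hydrogen and has lost sulfur. In `C[S:3][OH:1]` O1 bears the former H6, and S3 keeps its methyl group as its one carbon substituent.

Both barriers are electronic energies in the gas phase, counted from the reactant at its lowest located minimum, on geometries from B3LYP-D3(BJ)/def2-SVP.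

31.4 kcal/mol at M06-2X/def2-TZVP, 33.3 kcal/mol at ωB97M-V/def2-TZVP: this step's barrier moves by +1.9 kcal/mol between the two.

Eight of ten of the 35 steps of its class computed alike show a move between +1.1 kcal/mol and +1.9 kcal/mol, with a median of +1.6 kcal/mol: this step lies at the upper edge of that span.

A next step of this class computed alike: its barrier at M06-2X/def2-TZVP plus the class's median, give or take 0.5 kcal/mol, is what to expect at ωB97M-V/def2-TZVP: it held in eight of ten or more of these steps.

For this step too the sum came within the allowance: 33.0 kcal/mol, 0.3 kcal/mol from its barrier at ωB97M-V/def2-TZVP; taken as it is, the barrier at M06-2X/def2-TZVP misses that at ωB97M-V/def2-TZVP by 1.9 kcal/mol; this step is one of the 35 steps counted.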